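`O=c1o[cH:5][c:7](C(F)(F)F)[cH:3][cH:1]1.O=[N+]([O-])c1ccc([C:4]#[CH:9])cc1>>O=C1O[C@H:5]2[C:7](C(F)(F)F)=[CH:3][C@@H:1]1[C:4](c1ccc([N+](=O)[O-])cc1)=[CH:9]2`

`O=c1o[cH:5][c:7](C(F)(F)F)[cH:3][cH:1]1.FC(F)[C:4]#[CH:9]>>O=C1O[C@H:5]2[C:7](C(F)(F)F)=[CH:3][C@@H:1]1[C:4](C(F)F)=[CH:9]2`

Each of the two reactions drawn here, read from left to right, is a Diels-Alder reaction of a 2-pyrone with an alkyne.

The 4-nitrophenyl member and the difluoromethyl member share one diene. It is a pyrone, a six-membered ring of five carbons and one oxygen, with a carbonyl group on a carbon next to that ring oxygen. C5 is bonded to the ring oxygen and C1 to the carbonyl carbon, and the chain C1, C3, C7, C5 carries the two conjugated double bonds. A trifluoromethyl group stands on C7, and C1, C3 and C5 each carry hydrogen. The partner in each member is a terminal alkyne, with C4 and C9 as its triple-bonded carbons and hydrogen on C9.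

In both members, two bonds form, C1-C4 and C5-C9, and as drawn no bond breaks. C1-C3 and C7-C5 drop to single bonds, C3-C7 rises to a double bond, and C4-C9 drops from a triple to a double bond.

The one group that is changed stands on C4. In the 4-nitrophenyl member it is a benzene ring with a nitro group opposite the point of attachment; in the difluoromethyl member it is a carbon bearing two fluorines and one hydrogen. That group is attached directly to an atom at which a new bond forms.

Each product is a bridged bicyclic lactone. C1 and C5 are its bridgeheads, linked by three two-atom bridges: the carbonyl carbon with the ring oxygen, the alkene C3-C7 with the trifluoromethyl group on C7, and the alkene C4-C9 with the changed group on C4.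

One set of geometries, from B3LYP-D3(BJ)/def2-SVP, serves both levels; the barriers are told in electronic energy, in the gas phase; the two barriers have one kind of zero: the separated molecules; a gap is called only where it is larger than 1.0 kcal/mol.

The 4-nitrophenyl member comes to a barrier of 23.3 kcal/mol at M06-2X/def2-TZVP, the difluoromethyl member to one of 20.9 kcal/mol: the difluoromethyl member has the lower one, by 2.4 kcal/mol.

The 4-nitrophenyl member's barrier stands at 22.8 kcal/mol and the difluoromethyl member's at 20.5 kcal/mol at ωB97M-V/def2-TZVP, a gap of 2.3 kcal/mol with the difluoromethyl member as the lower.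

With the change of level the 4-nitrophenyl member's barrier moves by -0.5 kcal/mol and the difluoromethyl member's by -0.4 kcal/mol: the gap (the difluoromethyl member's barrier less the 4-nitrophenyl member's) goes from -2.4 kcal/mol to -2.3 kcal/mol and so moves by 0.1 kcal/mol.

Over 533 counted pairs, made of 315 reactions of this class, a barrier's move has a median size of 0.5 kcal/mol, a gap's move one of 0.3 kcal/mol, and eight of ten gaps move by no more than 0.6 kcal/mol; counted over the 319 pairs whose gap is called at M06-2X/def2-TZVP: the same order at ωB97M-V/def2-TZVP in 273, the other order in none, too close to call in 46; this pair is one of those counted.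

With a further pair of the class in view, the gap at M06-2X/def2-TZVP carries over to ωB97M-V/def2-TZVP as it is, within 0.6 kcal/mol in eight cases of ten; a barrier by itself moves by 0.5 kcal/mol in the median, more than a gap (0.3 kcal/mol) but less than twice as far; these numbers leave aside how near either level comes to the truth.

With 0.1 kcal/mol, the move of this pair's gap lies within the 0.6 kcal/mol that eight of ten keep; the pair's order holds: the difluoromethyl member has the lower barrier at M06-2X/def2-TZVP and at ωB97M-V/def2-TZVP.

How often such an estimate holds was counted on some computed cases of the class; for further cases it may hold less often.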